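How high is the saddle point between these two structures: `CC(C)C[C:4]1=[CH:6][CH:2]=[CH:7][C@@H:9]1[SiH3:1]>>CC(C)C[C@@:4]1([SiH3:1])[CH:6]=[CH:2][CH:7]=[CH:9]1`?

The step drawn here, read from left to right, is a [1,5]-sigmatropic shift of a silyl group around a cyclopentadiene ring.

Reading the drawing, for later me: a five-membered carbon ring. C9 carries the silyl group and one hydrogen. Its ring neighbour C4 carries the isobutyl group. Si1-C4 forms and Si1-C9 breaks. In the ring, C4-C6 drops to a single bond and C2-C7 drops to a single bond, while C9-C7 rises to a double bond and C6-C2 rises to a double bond. So the silicon ends up on the carbon that already bears the isobutyl group, and C4 becomes a saturated ring carbon.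

What does the path look like? The path runs in one stage. How long are the two bonds to silicon at the saddle point? The optimised structure, with a single imaginary frequency of 326i cm-1, has 2.16 Å for Si1-C4 and 2.15 Å for Si1-C9 at the transition state. For comparison, the ends of the path have Si1-C9 measuring 1.91 Å at the reactant end of the path and Si1-C4 measuring 1.94 Å at the product end of the path.

Now for bond orders: the charges are IAO charges and the bond orders are of Wiberg's kind, in the IAO basis, at B3LYP-D3(BJ)/def2-SVP. How far has each bond come? The saddle point has an Si1-C4 bond order of 0.42 at the transition state and an Si1-C9 bond order of 0.44. Si1-C4 has made 53% of its change in bond order, and Si1-C9 has made 50% of its change in bond order. Where does that put the saddle point between reactant and product? This is a central transition state.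

And the ring? The two bonds drawn double on the right show a C9-C7 bond order of 1.34 at the transition state and a C6-C2 bond order of 1.44. The two drawn double on the left show a C4-C6 bond order of 1.31 and a C2-C7 bond order of 1.45.

Does charge collect on the silicon or on the carbon it leaves? The calculation has Si1 with a charge of 0.64 e at the reactant end of the path, then Si1 with a charge of 0.68 e at the transition state. On the ring it has C9 with a charge of -0.36 e at the reactant end of the path, then C9 with a charge of -0.25 e at the transition state.

Now the height. What follows is electronic energy at ωB97M-V/def2-TZVP on geometries from B3LYP-D3(BJ)/def2-SVP in the gas phase, with each barrier counted from the reactant at its lowest located minimum, wherever nothing else is named. The climb comes out as a 13.6 kcal/mol barrier at ωB97M-V/def2-TZVP//B3LYP-D3(BJ)/def2-SVP in the gas phase, in electronic energy, above the reactant at its lowest located minimum. Does a continuum medium move it? At B3LYP-D3(BJ)/def2-SVP, in electronic energy, the SMD (solvation model based on density) continuum model of acetonitrile in place of the gas phase moves the barrier, counted from the reactant at its lowest located minimum, by 0.1 kcal/mol: the two values count as about the same. Where does the step end? It closes with a reaction energy of 3.5 kcal/mol at ωB97M-V/def2-TZVP//B3LYP-D3(BJ)/def2-SVP in the gas phase, in electronic energy, between the reactant and the product, each at its lowest located minimum.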